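On the left of `C[Si:5](C)(C)[CH2:3][C:4](c1cccc(Cl)c1)=[O:6]>>C[Si:5](C)(C)[O:6][C:4](c1cccc(Cl)c1)=[CH2:3]`, a trimethylsilyl group sits on the methylene carbon C3 through its silicon atom Si5, and C3 is bonded to the carbonyl carbon C4. The step drawn here, read from left to right, is a 1,3-shift of a silyl group from carbon to oxygen.

The molecule on the left is a ketone. C4 has three neighbours: C3, the carbonyl oxygen O6 and a benzene ring. That ring bears one chlorine, meta to C4, and no other substituent. C3 carries two hydrogens beside Si5 and C4. Si5 carries three methyl groups beside C3. O6 is bonded to C4 alone, by a double bond. Neither side of the drawing has a formal charge, and neither side has a second molecule: the same atoms stand left and right, and the two structures are isomers. The chlorophenyl ring, the three methyl groups on Si5 and the two hydrogens on C3 appear on both sides as they were.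

Four bonds change between the labelled atoms. Si5-C3 breaks. Si5-O6 forms. C3-C4 rises to a double bond. C4-O6 drops to a single bond. The product is a silyl enol ether: O6 now bears Si5 and is singly bonded to C4, C3 is a terminal methylene end, and C4 holds the chlorophenyl ring on the new carbon-carbon double bond.

Electronic energies in the gas phase, barriers from the reactant at its lowest located minimum; both levels on geometries from B3LYP-D3(BJ)/def2-SVP. This step's barrier is 34.1 kcal/mol at B3LYP-D3(BJ)/def2-SVP and 30.4 kcal/mol at ωB97M-V/def2-TZVP: it moves by -3.7 kcal/mol. For that change the class's median is -3.5 kcal/mol over 83 steps computed alike; eight of ten lie between -4.1 kcal/mol and -2.8 kcal/mol; this step lies inside that span. For a next step of this class computed alike: add the class's median to the barrier at B3LYP-D3(BJ)/def2-SVP and allow for 0.7 kcal/mol: in eight of ten or more of these steps the sum lay that near the barrier at ωB97M-V/def2-TZVP. For this step the sum is 30.6 kcal/mol and the barrier at ωB97M-V/def2-TZVP 30.4 kcal/mol: 0.2 kcal/mol apart, within the allowance; without the median added the miss is 3.7 kcal/mol; this step is one of the 83 steps counted.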